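What can be claimed from the drawing alone, before any calculation? `N[C@@H]([C@H:7]([CH3:3])[O:1][C:2](C)=[O:9])c1nc2cc(ccc2[nH]1)C(F)(F)F>>[OH:9][C:2](=[O:1])C.FC(F)(c1ccc2[nH]c(nc2c1)[C@@H](N)[CH:7]=[CH2:3])F` On the left, O1 joins C2 to C7. C2 also carries the doubly bonded O9 and a methyl group. C7 carries O1, a hydrogen, the methyl carbon C3 and a neighbouring carbon, which bears an amino group and a benzimidazole ring with a trifluoromethyl group. H3 sits on C3, and O9 sits on C2. As drawn, the step is a loss of acetic acid from an acetate.

Which bonds must change? One forms: O9-H3. Two break: O1-C7 and C3-H3. C2-O9 falls to a single bond, while C2-O1 and C7-C3 each rise to a double bond. The drawing leaves the rest open. How long are the reacting bonds at the saddle point, how much bonding do they retain there, and what does the step cost?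

Any length needs a reference. For the two bonds that break, the computation returns O1-C7 at 1.45 Å at the path's start and a C3-H3 distance of 1.09 Å at the reactant end. What does the saddle-point structure show? The optimised geometry shows O9-H3 at 1.34 Å and O1-C7 at 2.03 Å and C3-H3 at 1.29 Å in the transition structure. The new bond needs its own reference, and here the computation gives O9-H3 at 0.98 Å at the product end.

Lengths are only distances, and a sceptic wants a measure of bonding as well. Throughout, bond orders are Wiberg's, from GFN2-xTB. For the three bonds that form or break, the computed structure carries a bond order of 0.33 for O9-H3 in the transition state, a bond order of 0.31 for O1-C7 and a bond order of 0.48 for C3-H3. And what of C2-O9, C2-O1 and C7-C3, each drawn single on one side and double on the other? The same structure carries a bond order of 1.44 for C2-O9, a bond order of 1.45 for C2-O1 and a bond order of 1.42 for C7-C3.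

Two questions remain: how high is the step, and where does it finish? OrbMol v2 (a neural network potential) supplied both geometries and energies. The potential approximates ωB97M-V/def2-TZVPD. A small network trained on similar steps at the potential's target DFT level corrected the electronic energies. For what comes now, barriers start from the reactant-side minimum, in gas-phase free energy (1 atm, 298 K, Grimme's treatment of low modes). In the calculation, this step has a barrier of 43.2 kcal/mol. For the balance of the step, the computed figure is an 8.7 kcal/mol reaction energy from one end of the path to the other, with the products together as one complex. A single initial conformer underlies the barrier. Thermal terms come from the uncorrected potential.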